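Student: When somebody quotes a barrier for the addition of `C[N:5]=[O:9]` to `O=C[c:1]1[cH:8][cH:7]o[cH:2]1`, how far does the number depend on the level that was used?

Tutor: Look at the ring of atoms in which the bonds change. At the saddle point the reacting atoms C1, C2, N5, O9, C7 and C8 form a ring of six, in the endo arrangement. The labelled reaction is `O=C[c:1]1[cH:8][cH:7]o[cH:2]1.C[N:5]=[O:9]>>C[N:5]1[C@H:2]2O[C@H:7]([CH:8]=[C:1]2C=O)[O:9]1`. Two bonds form: C2-N5 is a new bond and C7-O9 is a new bond. Inside the furan, C2-C1 drops to a single bond, C8-C7 drops to a single bond, and C1-C8 rises to a double bond. N5-O9 drops to a single bond. The aldehyde group stays on C1 and the methyl group stays on N5. The product `C[N:5]1[O:9][C@H:7]2[CH:8]=[C:1](C=O)[C@@H:2]1O2` is bicyclic, with the furan oxygen as the bridge between C2 and C7.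

The saddle point and the minima on both sides were optimised at B3LYP-D3(BJ)/def2-SVP; each further level is a single point on those structures. What does each change of level do to the barrier, and how high is the barrier in each case? A convention comes before any energy: what follows is electronic energy at B3LYP-D3(BJ)/def2-SVP in the gas phase wherever nothing else is named, with each barrier counted from the separated molecules.

The shifts are told before the barriers, starting with the basis set alone: in electronic energy in the gas phase, the change from B3LYP-D3(BJ)/def2-SVP to B3LYP-D3(BJ)/def2-TZVP//B3LYP-D3(BJ)/def2-SVP raises the barrier, counted from the separated molecules, by 4.4 kcal/mol. Next, on that same basis set, in electronic energy in the gas phase, the change from B3LYP-D3(BJ)/def2-SVP to M06-2X/def2-TZVP//B3LYP-D3(BJ)/def2-SVP raises the barrier, counted from the separated molecules, by 6.5 kcal/mol. Back on the basis set of the geometry, in electronic energy in the gas phase, the change from B3LYP-D3(BJ)/def2-SVP to PBE0-D3(BJ)/def2-SVP//B3LYP-D3(BJ)/def2-SVP lowers the barrier, counted from the separated molecules, by 3.8 kcal/mol. Two levels remain. For one of them, in electronic energy in the gas phase, the change from B3LYP-D3(BJ)/def2-SVP to ωB97X-D/def2-SVP//B3LYP-D3(BJ)/def2-SVP raises the barrier, counted from the separated molecules, by 3.2 kcal/mol. For the other, in electronic energy in the gas phase, the change from B3LYP-D3(BJ)/def2-SVP to ωB97X-D/6-311+G(d,p)//B3LYP-D3(BJ)/def2-SVP raises the barrier, counted from the separated molecules, by 5.6 kcal/mol.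

Now the barriers themselves: with the saddle point and the minima on both sides kept as optimised at B3LYP-D3(BJ)/def2-SVP, the barrier in electronic energy above the separated molecules in the gas phase comes to 13.2 kcal/mol at B3LYP-D3(BJ)/def2-SVP, 17.6 kcal/mol at B3LYP-D3(BJ)/def2-TZVP, 19.8 kcal/mol at M06-2X/def2-TZVP, 9.4 kcal/mol at PBE0-D3(BJ)/def2-SVP, 18.8 kcal/mol at ωB97X-D/6-311+G(d,p) and 16.4 kcal/mol at ωB97X-D/def2-SVP.

How does the product side stand against the separated molecules? At the geometry's own level the calculation finds a reaction energy of -3.7 kcal/mol in electronic energy between the separate, relaxed molecules of the two sides at B3LYP-D3(BJ)/def2-SVP in the gas phase. The single point with the other basis set yields a reaction energy of 0.6 kcal/mol in electronic energy between the separate, relaxed molecules of the two sides at B3LYP-D3(BJ)/def2-TZVP//B3LYP-D3(BJ)/def2-SVP in the gas phase. Then comes a reaction energy of -5.8 kcal/mol in electronic energy between the separate, relaxed molecules of the two sides at M06-2X/def2-TZVP//B3LYP-D3(BJ)/def2-SVP in the gas phase. The next single point has a reaction energy of -10.1 kcal/mol in electronic energy between the separate, relaxed molecules of the two sides at PBE0-D3(BJ)/def2-SVP//B3LYP-D3(BJ)/def2-SVP in the gas phase. The two remaining levels give a reaction energy of -6.6 kcal/mol in electronic energy between the separate, relaxed molecules of the two sides at ωB97X-D/def2-SVP//B3LYP-D3(BJ)/def2-SVP in the gas phase and a reaction energy of -3.9 kcal/mol in electronic energy between the separate, relaxed molecules of the two sides at ωB97X-D/6-311+G(d,p)//B3LYP-D3(BJ)/def2-SVP in the gas phase.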